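I start with the drawing: `CC(C)(C)[SiH2:3][CH2:6][C:8]#[N:5]>>CC(C)(C)[SiH2:3][N:5]=[C:8]=[CH2:6]`. Si3 carries a tert-butyl group and two hydrogens. Its remaining bond goes to the methylene carbon C6, and C6 carries the cyano group, C8 and N5. On the right, Si3 sits on N5 and C6 is a terminal methylene. So I commit to two changes: Si3-N5 forms and Si3-C6 breaks. As drawn, C6-C8 rises to a double bond. C8-N5 is triple on the left and double on the right.

The step drawn here, read from left to right, is a 1,3 shift of silicon from carbon to nitrogen in alpha-silyl nitriles.

Next, what a forecaster working from the structures alone expected. The forecaster pictured a concerted migration through a cyclic arrangement with silicon attached to both C6 and N5. It reasoned that silicon would readily expand its coordination. The two hydrogens on silicon should keep that centre accessible. The forecaster expected the cyclic geometry to force an awkward approach of the weakly donating N5, and that should limit how low the barrier could go.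

Then the end point. The forecaster reasoned that the silicon-nitrogen bond gained should be stronger than the silicon-carbon bond lost. It expected the loss of the triple bond to cost stability. The forecaster concluded that these effects would nearly cancel, with the product lying above the reactant.

Now I need energies. Here the level is ωB97M-V/def2-TZVP//B3LYP-D3(BJ)/def2-SVP in the gas phase, energies are told in electronic energy and a barrier is measured from the reactant at its lowest located minimum, save where something else is named.

I begin with the bare electronic energy, and the calculation finds a barrier of 52.7 kcal/mol at ωB97M-V/def2-TZVP//B3LYP-D3(BJ)/def2-SVP in the gas phase, in electronic energy, above the reactant at its lowest located minimum. The blind forecast of 33.0 kcal/mol for the barrier in electronic energy above the reactant at its lowest located minimum at ωB97M-V/def2-TZVP//B3LYP-D3(BJ)/def2-SVP in the gas phase was 19.7 kcal/mol too low.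

Now I change the kind of energy, one step at a time. With zero-point energy I have a barrier of 51.0 kcal/mol at ωB97M-V/def2-TZVP//B3LYP-D3(BJ)/def2-SVP in the gas phase, in electronic energy with zero-point energy, above the reactant at its lowest located minimum. Enthalpy comes next, with a barrier of 50.9 kcal/mol at ωB97M-V/def2-TZVP//B3LYP-D3(BJ)/def2-SVP in the gas phase, in enthalpy, above the reactant at its lowest located minimum. Harmonic free energy gives a barrier of 51.6 kcal/mol at ωB97M-V/def2-TZVP//B3LYP-D3(BJ)/def2-SVP in the gas phase, in free energy (harmonic, 1 atm), above the reactant at its lowest located minimum.

The treatment of low modes after Grimme places each vibration's entropy between that of a harmonic oscillator and that of a free rotor, the softer the vibration the closer to the rotor, while zero-point energy and enthalpy stay harmonic. That treatment brings a barrier of 51.4 kcal/mol at ωB97M-V/def2-TZVP//B3LYP-D3(BJ)/def2-SVP in the gas phase, in free energy (low modes after Grimme, 1 atm), above the reactant at its lowest located minimum. The other standard state leaves a barrier of 51.4 kcal/mol at ωB97M-V/def2-TZVP//B3LYP-D3(BJ)/def2-SVP in the gas phase, in free energy (low modes after Grimme, 1 M), above the reactant at its lowest located minimum.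

Where does the count begin? Now the other starting point. There I count a barrier of 52.0 kcal/mol at ωB97M-V/def2-TZVP//B3LYP-D3(BJ)/def2-SVP in the gas phase, in electronic energy, above the minimum at the reactant end of the path.

Last, where the step leads. I read a 9.3 kcal/mol reaction energy at ωB97M-V/def2-TZVP//B3LYP-D3(BJ)/def2-SVP in the gas phase, in electronic energy, between the reactant and the product, each at its lowest located minimum. The blind forecast of 5.0 kcal/mol for the reaction energy in electronic energy between the reactant and the product, each at its lowest located minimum at ωB97M-V/def2-TZVP//B3LYP-D3(BJ)/def2-SVP in the gas phase was 4.3 kcal/mol too low. The path shows an 8.6 kcal/mol reaction energy at ωB97M-V/def2-TZVP//B3LYP-D3(BJ)/def2-SVP in the gas phase, in electronic energy, between the minima at the two ends of the path. I also note a 7.0 kcal/mol reaction energy at B3LYP-D3(BJ)/def2-SVP in the gas phase, in electronic energy, between the minima at the two ends of the path.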